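In `[NH2:2][CH2:9][C:6](=O)C[C:1](=[O:3])O` a ketone carbonyl carbon, C6, stands between two methylene groups. One of them, C9, carries the primary amino group with N2 and its hydrogen H2. The other methylene group links C6 to the carboxylic acid carbon C1, whose carbonyl oxygen is O3. With labels the reactant reads `O=[C:6](C[C:1](O)=[O:3])[CH2:9][NH2:2]`.

The products are `O=[C:6]1C[C:1]1(O)[OH:3]` and `[CH2:9]=[NH:2]`. From the drawn structures the changes can be listed bond by bond. C9-C6 breaks, and the aminomethyl unit leaves the ketone carbon. N2-H2 breaks and O3-H2 forms, so the hydrogen passes from nitrogen to the acid's carbonyl oxygen. C1-C6 forms and closes a carbon ring of three atoms that keeps the ketone group and bears two hydroxyl groups on C1. C9-N2 rises to a double bond, which gives the imine, and C1-O3 drops to a single bond. At the saddle point the reacting atoms form a ring of six atoms.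

The saddle point and the minima on both sides of it were optimised at B3LYP-D3(BJ)/def2-SVP in the gas phase; the two other levels discussed are single points on these geometries. Two questions are open. How high is the barrier of a step that exchanges this many bonds? How much does the number move when the level is changed?

A convention is needed at this point: energies are given in electronic energy at B3LYP-D3(BJ)/def2-SVP in the gas phase, unless something else is named, and a barrier is counted from the minimum at the reactant end of the path. For the step at the geometry's own level the calculation finds a barrier of 92.3 kcal/mol in electronic energy above the minimum at the reactant end of the path at B3LYP-D3(BJ)/def2-SVP in the gas phase. The energy difference between the two ends of the path is a reaction energy of 68.5 kcal/mol in electronic energy between the minima at the two ends of the path at B3LYP-D3(BJ)/def2-SVP in the gas phase.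

The nearest relative by name is the same level with the dispersion term left out. There the step has a barrier of 93.6 kcal/mol in electronic energy above the minimum at the reactant end of the path at B3LYP/def2-SVP//B3LYP-D3(BJ)/def2-SVP in the gas phase, along with a reaction energy of 67.9 kcal/mol in electronic energy between the minima at the two ends of the path at B3LYP/def2-SVP//B3LYP-D3(BJ)/def2-SVP in the gas phase. On the contribution of that term, at B3LYP-D3(BJ)/def2-SVP, in electronic energy, the D3(BJ) dispersion term lowers the barrier, counted from the minimum at the reactant end of the path, by 1.3 kcal/mol.

The third level differs in both parts of its name. It yields a barrier of 96.0 kcal/mol in electronic energy above the minimum at the reactant end of the path at M06-2X/def2-TZVP//B3LYP-D3(BJ)/def2-SVP in the gas phase, and beside it stands a reaction energy of 68.3 kcal/mol in electronic energy between the minima at the two ends of the path at M06-2X/def2-TZVP//B3LYP-D3(BJ)/def2-SVP in the gas phase. Set against the geometry's own level, in electronic energy in the gas phase, the change from B3LYP-D3(BJ)/def2-SVP to M06-2X/def2-TZVP//B3LYP-D3(BJ)/def2-SVP raises the barrier, counted from the minimum at the reactant end of the path, by 3.6 kcal/mol.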